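I start from the drawing: `CC[C:5](/[CH:7]=[N:4]/c1c(F)c(F)c(F)c(F)c1F)=[N+:8]=[N-:3]>>CC[c:5]1[cH:7][n:4](-c2c(F)c(F)c(F)c(F)c2F)[n:3][n:8]1`.

N4-N3 is the bond I have to make. The drawing marks no bond as broken. N3 and N4 stand apart in the reactant. N3 is the terminal atom of the diazo unit, and N8 links it to C5. C5 carries the ethyl group, C7 carries one hydrogen, and N4 carries the pentafluorophenyl group. I walk along the chain: N3, N8, C5, C7, N4. That is five atoms in a row, so joining the two ends closes a five-membered ring. I draw the product with alternating bonds. N4-C7 drops to a single bond. C7-C5 rises to a double bond. C5-N8 drops to a single bond. The product is `CCc1cn(-c2c(F)c(F)c(F)c(F)c2F)nn1`.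

The step drawn here, read from left to right, is a ring closure of an alpha-diazoimine to a 1,2,3-triazole.

Now I turn to the energy. There is one saddle point between these two minima. I take all three structures from B3LYP-D3(BJ)/def2-SVP. Every other level is a single point on those same structures, and I leave them untouched. What does each level do to the barrier? How high is the barrier at each level? What reaction energy does each level give?

The setting, unless another is named: electronic energy, B3LYP-D3(BJ)/def2-SVP, the gas phase, with a barrier measured from the minimum at the reactant end of the path.

I take the shifts in turn. I begin with the level that changes both functional and basis set.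

Set against B3LYP-D3(BJ)/def2-SVP, M06-2X/def2-TZVP//B3LYP-D3(BJ)/def2-SVP raises the barrier, counted from the minimum at the reactant end of the path, by 4.5 kcal/mol; both barriers are in electronic energy in the gas phase.

Next I keep the basis set of the geometry and change the functional.

Set against B3LYP-D3(BJ)/def2-SVP, PBE0-D3(BJ)/def2-SVP//B3LYP-D3(BJ)/def2-SVP moves the barrier, counted from the minimum at the reactant end of the path, by 0.2 kcal/mol: the two values count as about the same; both barriers are in electronic energy in the gas phase.

Then I keep that functional and change the basis set.

Set against B3LYP-D3(BJ)/def2-SVP, PBE0-D3(BJ)/def2-TZVP//B3LYP-D3(BJ)/def2-SVP raises the barrier, counted from the minimum at the reactant end of the path, by 1.3 kcal/mol; both barriers are in electronic energy in the gas phase.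

Now I write down the barriers, starting from the level of the geometry. The ring closure has a 6.9 kcal/mol barrier above the minimum at the reactant end of the path, in electronic energy at B3LYP-D3(BJ)/def2-SVP in the gas phase. I go on in the same order. The step has an 11.4 kcal/mol barrier above the minimum at the reactant end of the path, in electronic energy at M06-2X/def2-TZVP//B3LYP-D3(BJ)/def2-SVP in the gas phase. Then I note a 7.1 kcal/mol barrier above the minimum at the reactant end of the path, in electronic energy at PBE0-D3(BJ)/def2-SVP//B3LYP-D3(BJ)/def2-SVP in the gas phase. The list closes with an 8.2 kcal/mol barrier above the minimum at the reactant end of the path, in electronic energy at PBE0-D3(BJ)/def2-TZVP//B3LYP-D3(BJ)/def2-SVP in the gas phase.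

Now I go to the far end of the path, where N4-N3 stands and the ring is closed. I use the same order of levels once more. The step has a reaction energy of -14.7 kcal/mol between the minima at the two ends of the path, in electronic energy at B3LYP-D3(BJ)/def2-SVP in the gas phase. Then I note a reaction energy of -16.8 kcal/mol between the minima at the two ends of the path, in electronic energy at M06-2X/def2-TZVP//B3LYP-D3(BJ)/def2-SVP in the gas phase. The next entry is a reaction energy of -20.3 kcal/mol between the minima at the two ends of the path, in electronic energy at PBE0-D3(BJ)/def2-SVP//B3LYP-D3(BJ)/def2-SVP in the gas phase. The list closes with a reaction energy of -19.0 kcal/mol between the minima at the two ends of the path, in electronic energy at PBE0-D3(BJ)/def2-TZVP//B3LYP-D3(BJ)/def2-SVP in the gas phase.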